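`C/[N:7]=[N+:1](\C)[N-:8]c1cccc(F)c1.[CH:9]#[CH:5]`

Five atoms, N7, N1, N8, C5 and C9, make up the ring in which the bonds change at the saddle point of this reaction: `C/[N:7]=[N+:1](\C)[N-:8]c1cccc(F)c1.[CH:9]#[CH:5]>>C[N:7]1[N:1](C)[N:8](c2cccc(F)c2)[CH:5]=[CH:9]1`. As drawn, from left to right, this step is a 1,3-dipolar cycloaddition of an azimine to an alkyne.

The azimine `C/[N:7]=[N+:1](\C)[N-:8]c1cccc(F)c1` is an open chain of three nitrogen atoms, N7, N1 and N8, and each of the three carries one substituent. N7, at one end of the chain, bears a methyl group and is joined to the middle atom N1 by a double bond. N1 bears the second methyl group and the formal positive charge. N8, at the other end, is joined to N1 by a single bond and bears the formal negative charge. Its substituent is a phenyl ring with a fluorine atom meta to the point of attachment. The alkyne `[CH:9]#[CH:5]` consists of two carbon atoms, C9 and C5, joined by a triple bond, and each carbon bears one hydrogen atom. The two carbons are equivalent as drawn, so only the labels tell them apart.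

Two bonds form in this step, and each joins an end of the nitrogen chain to a carbon of the alkyne: N7-C9 forms at the end that bears the methyl group, and N8-C5 forms at the end that bears the aryl group. N7-N1 drops to a single bond, and C9-C5 drops from a triple to a double bond. N1-N8 is drawn as a single bond on both sides of the reaction.

The product `C[N:7]1[N:1](C)[N:8](c2cccc(F)c2)[CH:5]=[CH:9]1` is a ring of five atoms, three nitrogens in a row and two carbons, closed by the new bonds N7-C9 and N8-C5. It carries no formal charges. N7 now bears its methyl group, N1 and C9, and N8 bears its aryl group, N1 and C5.

B3LYP-D3(BJ)/def2-SVP for energies, geometries and harmonic frequencies alike, ideal gases at 298.15 K and 1 atm each; in this class two molecules meet at the saddle point, and barriers count from the separated molecules. The Gibbs free energy of activation is the electronic barrier plus the changes in zero-point energy and thermal enthalpy, plus the entropy term, which is minus the temperature times the change in entropy. A correction of +11.3 kcal/mol leads from 12.7 kcal/mol in electronic energy to 24.0 kcal/mol in free energy. The entropy term alone comes to +11.2 kcal/mol: at the saddle point two molecules move as one unit, and free motion has turned into vibration. Four in five of 338 counted reactions of the class show a correction from +12.1 kcal/mol to +14.7 kcal/mol, median +13.7 kcal/mol; here it lies under that range. Adding 13.7 kcal/mol to the electronic barrier of each of these reactions gave the one in free energy to within 1.6 kcal/mol in at least four cases in five: the margin to keep. Here: 26.4 kcal/mol by the sum, 24.0 kcal/mol by the calculation: 2.4 kcal/mol apart, outside the margin.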